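The part that moves in each of these molecules is a single bond joining a dichlorophenyl ring to a heteroaromatic ring, and this answer follows that one bond through each structure. The step, each time, is a biaryl-type turn through the plane. The task is to take the drawings in turn, name the atoms that flank the bond, and then set the calculated barriers in order. OrbMol v2 (a neural network potential) gave both geometries and energies.

First comes case A, `COCc1c(C(=O)NC2CCCCC2)[n:6][n:3](-[c:2]2[cH:4]cc(Cl)c[c:5]2Cl)[c:1]1[C@@H:8]1C(C)(C)[C@H]2CC[C@]1(C)C2`. Here N3-C2 joins a pyrazole ring, through one of its nitrogens, to the dichlorophenyl ring, which holds a further chlorine opposite C2. The remaining pyrazole carbons carry a methoxymethyl group and a carboxamide whose nitrogen holds a cyclohexyl ring, and C8 sits in a bridged bicyclic cage decorated with methyl groups. Next to the axis of case A, N6 is bare, C1 bears a branched alkyl carbon, C4 bears a hydrogen and C5 bears a chlorine. In the flat form of case A C1 lines up with C4, and N6 with C5.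

Next comes case B, `O=C(NN1CCCCC1)c1n[c:12](-[c:11]2ccc(Cl)cc2Cl)[c:9](-[c:10]2[c:13](Cl)cc(Cl)c[cH:15]2)[o:16]1`. Its moving bond C9-C10 links an oxazole ring to a dichlorophenyl ring. The oxazole carbon between its nitrogen and O16 holds a carboxamide, and the amide nitrogen is bonded to the nitrogen of a piperidine ring. Next to the axis of case B, C12 bears an aryl ring, O16 is bare, C13 bears a chlorine and C15 bears a hydrogen. At the transition state C12 of case B faces C15 and O16 faces C13.

Last comes case C, `Nc1nc(NCCNc2nc[c:18](-[n:23]3cccc(C(F)(F)F)c3=O)[c:17](-[c:19]3[cH:20]cc(Cl)c[c:24]3Cl)[n:22]2)ccc1[N+](=O)[O-]`. Its moving bond C17-C19 links a pyrimidine ring to a dichlorophenyl ring. N23 belongs to a pyridone ring with a trifluoromethyl group beside its carbonyl, and the far side of the pyrimidine carries an ethylenediamine chain leading to a pyridine ring with amino and nitro groups. Of the four atoms beside the axis of case C, C24 bears a chlorine, C20 bears a hydrogen, C18 bears an aryl ring and N22 is bare. In the flat form of case C C18 lines up with C20, and N22 with C24.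

With the flanking atoms named, the drawings can now be read for energy. How do the barriers of these three turns rank? Barriers count from the starting minimum, in gas-phase electronic energy. Taking the drawings in order, the calculation opens with a barrier of 15.7 kcal/mol for case A. Each barrier comes from one starting conformer only. The twist of one ring against the other of case A is about 75° in the form it leaves, 5° at the saddle point and about 80° in the form it reaches. Where C1 of case A passes C4, the nearest approach is C8···H4 at 2.40 Å. The second minimum of case A sits 2.1 kcal/mol above the first. The potential stands in for ωB97M-V/def2-TZVPD. The calculation continues with a climb of 4.4 kcal/mol to the saddle point for case B. At the saddle point the twist of one ring against the other of case B comes to 4°; it is about 55° in the form it leaves and about 55° in the form it reaches. A turn about C12-C11 of case B comes with the motion. Where C12 of case B passes C15, the nearest approach is C11···H15 at 2.39 Å. The end of case B lies at 0.8 kcal/mol against the start, which counts as level. One saddle point was found per molecule, and more may exist. The series then closes with a climb of 10.1 kcal/mol to the saddle point for case C. The twist about C17-C19 of case C moves from about 55° through 2° at the saddle point to about 55°. The group joined through C18-N23 of case C turns as well. At the saddle point, where C18 of case C meets C20, N23···H20 is down to 2.13 Å. The end of case C lies 2.1 kcal/mol above the start. These molecules differ in more than the groups next to the axis. Read with that in mind, the three climbs give the answer to the question. From the lowest barrier to the highest the order is case B, case C, case A.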